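Which bonds change in `Br[C:6]#[N+:7][O-:2].CC/[CH:8]=[CH:1]\C>>CC[C@H:8]1[O:2][N:7]=[C:6](Br)[C@H:1]1C`, and how high is the barrier for this step?

Start with the bonds that have to be made: C6-C1 and O2-C8 are the two new bonds, and neither exists in the reactants. No bond breaks outright. Two multiple bonds each give up one order instead: C6-N7 drops to a double bond, and C1-C8 drops to a single bond.

Now read each partner as drawn. The first reactant is bromonitrile oxide, an unbranched chain: bromine sits on C6, C6 is triple-bonded to N7, and N7 is singly bonded to O2. N7 carries a formal positive charge and O2 a formal negative one. C6 and O2 are the two ends of this three-atom unit, and these are the atoms that take on new partners.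

The second reactant is a pentene whose double bond is C1-C8. C1 carries a methyl group, C8 carries an ethyl group, each of the two carbons also has one hydrogen, and the two groups are drawn cis across C1-C8.

The labels say how the two partners pair up: C6 joins the methyl-bearing C1, and O2 joins the ethyl-bearing C8.

Closing both links gives the product, which has a ring of five atoms, running O2, N7, C6, C1, C8 and back to O2. Bromine stays on C6, the ethyl group stays on C8 next to the ring oxygen, and the methyl group stays on C1. O2-N7 is drawn as a single bond on both sides of the arrow. The product carries no formal charges, and C1 and C8 are now stereocentres.

Between these two ends lies one saddle point, where the reacting atoms C6, N7, O2, C8 and C1 form a ring.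

Each number in a solvent rests on single points at the gas-phase geometries, in electronic energy at B3LYP-D3(BJ)/def2-SVP, and is set against the gas phase; the barrier is counted from the complex of the two partners; up to 0.5 kcal/mol counts as about the same.

For this step the calculation finds a barrier of 11.0 kcal/mol in the gas phase.

For acetonitrile, the conductor-like model raises the barrier by 1.0 kcal/mol; SMD raises it by 0.4 kcal/mol: the second counts as about the same as in the gas phase.

For toluene, the conductor-like model raises the barrier by 0.5 kcal/mol; SMD raises it by 0.3 kcal/mol: both count as about the same as in the gas phase.

Between the two solvents in the conductor-like model the barrier differs by 0.5 kcal/mol, which counts as about the same.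

By charge is meant the IAO charge.

The labelled atoms are C6, N7 and O2 of the bromonitrile oxide and C1 and C8 of the pentene, and at them C6-C1 and O2-C8 form, C6-N7 drops to a double bond and C1-C8 drops to a single bond.

Signs aside, the labelled atoms bear 0.21 e less charge at the transition state than at the reactant end of the path.

Take 100 steps computed alike whose labelled atoms bear over 0.10 e less charge, signs aside, at the transition state: acetonitrile in the conductor-like model lowers the barrier in 31 of them, leaves it about the same in 37 and raises it in 32; this step is among the 32 with the higher barrier; in SMD acetonitrile leaves this step's barrier about the same.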